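`CC(C)[C-:2]([C:4](C)=[CH2:1])[N+:5](C)=[CH2:9]`

C9-C1 is the one new bond to be made in `CC(C)[C-:2]([C:4](C)=[CH2:1])[N+:5](C)=[CH2:9]>>CC(C)[C:2]1=[C:4](C)[CH2:1][CH2:9][N:5]1C`. On the left side, C2 carries the formal minus charge and an isopropyl group, and N5 carries the formal plus charge and a methyl group. N5 is double-bonded to the methylene end C9, and C4, with its methyl group, is double-bonded to the methylene end C1. Those two methylene ends have to meet. The drawing shows no bond lost outright: N5-C9 drops to a single bond, C4-C1 drops to a single bond, and C2-C4 rises to a double bond. C2, C4, C1, C9 and N5 end up in a five-membered ring, and both formal charges are gone. The step drawn here, read from left to right, is a 1,5-electrocyclisation of a C-vinyl azomethine ylide.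

How high is the barrier to this ring closure? How much energy comes out when the ring is made? And how far does each figure differ from one level to another? The saddle point and the minima on both sides were optimised at B3LYP-D3(BJ)/def2-SVP, and every other level here is a single point on those structures. Energies are given in electronic energy at B3LYP-D3(BJ)/def2-SVP in the gas phase and a barrier is counted from the reactant at its lowest located minimum, unless something else is named.

The calculation has the ring closure passing a 7.6 kcal/mol barrier at B3LYP-D3(BJ)/def2-SVP in the gas phase, in electronic energy, above the reactant at its lowest located minimum. Making the ring comes with a -46.9 kcal/mol reaction energy at B3LYP-D3(BJ)/def2-SVP in the gas phase, in electronic energy, between the reactant and the product, each at its lowest located minimum.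

Take B3LYP/6-31G(d) next. The closure now shows a 7.7 kcal/mol barrier at B3LYP/6-31G(d)//B3LYP-D3(BJ)/def2-SVP in the gas phase, in electronic energy, above the reactant at its lowest located minimum. For the finished ring, the computed figure is a -49.6 kcal/mol reaction energy at B3LYP/6-31G(d)//B3LYP-D3(BJ)/def2-SVP in the gas phase, in electronic energy, between the reactant and the product, each at its lowest located minimum. With B3LYP-D3(BJ)/def2-SVP as the reference, B3LYP/6-31G(d)//B3LYP-D3(BJ)/def2-SVP moves the barrier, counted from the reactant at its lowest located minimum, by no more than 0.1 kcal/mol, in electronic energy in the gas phase: the two values count as about the same.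

Then comes M06-2X/6-31G(d), which shares that basis set. The closure now shows a 7.3 kcal/mol barrier at M06-2X/6-31G(d)//B3LYP-D3(BJ)/def2-SVP in the gas phase, in electronic energy, above the reactant at its lowest located minimum. The ring comes with a -53.8 kcal/mol reaction energy at M06-2X/6-31G(d)//B3LYP-D3(BJ)/def2-SVP in the gas phase, in electronic energy, between the reactant and the product, each at its lowest located minimum. With B3LYP-D3(BJ)/def2-SVP as the reference, M06-2X/6-31G(d)//B3LYP-D3(BJ)/def2-SVP moves the barrier, counted from the reactant at its lowest located minimum, by no more than 0.3 kcal/mol, in electronic energy in the gas phase: the two values count as about the same.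

Back on the basis set of the optimisation, closing the ring means passing a 6.9 kcal/mol barrier at PBE0-D3(BJ)/def2-SVP//B3LYP-D3(BJ)/def2-SVP in the gas phase, in electronic energy, above the reactant at its lowest located minimum. The product side stands at a -53.0 kcal/mol reaction energy at PBE0-D3(BJ)/def2-SVP//B3LYP-D3(BJ)/def2-SVP in the gas phase, in electronic energy, between the reactant and the product, each at its lowest located minimum. With B3LYP-D3(BJ)/def2-SVP as the reference, PBE0-D3(BJ)/def2-SVP//B3LYP-D3(BJ)/def2-SVP moves the barrier, counted from the reactant at its lowest located minimum, by no more than 0.7 kcal/mol, in electronic energy in the gas phase: the two values count as about the same.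

What about ωB97X-D/def2-SVP, on that basis set as well? It has the closure at a 6.8 kcal/mol barrier at ωB97X-D/def2-SVP//B3LYP-D3(BJ)/def2-SVP in the gas phase, in electronic energy, above the reactant at its lowest located minimum. For the ring it has a -55.2 kcal/mol reaction energy at ωB97X-D/def2-SVP//B3LYP-D3(BJ)/def2-SVP in the gas phase, in electronic energy, between the reactant and the product, each at its lowest located minimum. With B3LYP-D3(BJ)/def2-SVP as the reference, ωB97X-D/def2-SVP//B3LYP-D3(BJ)/def2-SVP moves the barrier, counted from the reactant at its lowest located minimum, by no more than 0.8 kcal/mol, in electronic energy in the gas phase: the two values count as about the same.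

The remaining level puts that method on a different basis set, and the closure comes out with a 6.8 kcal/mol barrier at ωB97X-D/6-311+G(d,p)//B3LYP-D3(BJ)/def2-SVP in the gas phase, in electronic energy, above the reactant at its lowest located minimum. The ring comes out with a -53.2 kcal/mol reaction energy at ωB97X-D/6-311+G(d,p)//B3LYP-D3(BJ)/def2-SVP in the gas phase, in electronic energy, between the reactant and the product, each at its lowest located minimum. With B3LYP-D3(BJ)/def2-SVP as the reference, ωB97X-D/6-311+G(d,p)//B3LYP-D3(BJ)/def2-SVP moves the barrier, counted from the reactant at its lowest located minimum, by no more than 0.8 kcal/mol, in electronic energy in the gas phase: the two values count as about the same.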